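The bonds of this reaction change inside a ring of six atoms, and the chloro member shows that ring as drawn: `Cl[C:2]([CH:1]=[CH2:6])=[CH2:4].c1cncc(C[CH:8]=[O:3])c1>>Cl[C:2]1=[CH:1][CH2:6][O:3][C@@H:8](Cc2cccnc2)[CH2:4]1`. What has to be known at the outset is which atoms belong to it. The diene `[CH2:6]=[CH:1][C:2](=[CH2:4])Cl` supplies four of them, the chain C4, C2, C1 and C6. The aldehyde `[O:3]=[CH:8]Cc1cccnc1` supplies the other two, C8 and O3. Two bonds form, C4-C8 and C6-O3, and these close the ring. C4-C2 drops to a single bond, C1-C6 drops to a single bond, and C8-O3 drops to a single bond, while C2-C1 rises to a double bond. The product `Cl[C:2]1=[CH:1][CH2:6][O:3][C@@H:8](Cc2cccnc2)[CH2:4]1` has O3 joined to both C6 and C8, and C8 still bears the methylene link to the pyridine ring. These changes are drawn alike in all five members.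

What, then, differs between them? One group does, the one on C2, and C2 is itself a ring atom, joined directly to C4 and to C1. The aldehyde partner is the same throughout. The other four dienes are `[CH2:6]=[CH:1][C:2](=[CH2:4])C=O`, `[CH2:6]=[CH:1][C:2](=[CH2:4])F`, `[CH2:6]=[CH:1][C:2](=[CH2:4])C(F)(F)F` and `[CH2:6]=[CH:1][C:2](=[CH2:4])C`. Of the two diene atoms that take up new bonds, C4 sits one bond from C2, and C6 sits two bonds from it. The groups fall into two sets as drawn. Chloro and fluoro put a halogen atom straight onto C2. Formyl, trifluoromethyl and methyl put a carbon atom there. In the formyl group that carbon bears a double-bonded oxygen, in the trifluoromethyl group three fluorine atoms, and in the methyl group three hydrogen atoms.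

Three things are open. How high is the climb in each member? Does the energy of the whole reaction vary from group to group? And what do the two new bonds look like at the saddle point? An energy needs its terms fixed: unless the sentence names something else, read every energy as electronic energy at ωB97M-V/def2-TZVP on geometries from B3LYP-D3(BJ)/def2-SVP in the gas phase and every barrier as measured from the separated molecules. The members are compared by their exo transition states, and the endo ones are left out.

How high is the barrier for each group? In rising order of the barrier in electronic energy above the separated molecules at ωB97M-V/def2-TZVP//B3LYP-D3(BJ)/def2-SVP in the gas phase: the fluoro member, 22.9 kcal/mol, and the chloro member, 23.1 kcal/mol, and the formyl member, 23.2 kcal/mol, and the methyl member, 23.6 kcal/mol, and the trifluoromethyl member, 23.7 kcal/mol, about the same. And how wide is the whole spread? Across the five stands a range of 0.8 kcal/mol between the lowest and the highest value of the barrier in electronic energy above the separated molecules at ωB97M-V/def2-TZVP//B3LYP-D3(BJ)/def2-SVP in the gas phase in the series.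

A barrier says nothing about where the path ends, and that has to be asked separately. What does each member give for the complete reaction? The chlorine atom on C2 goes with a reaction energy of -30.0 kcal/mol in electronic energy between the separate, relaxed molecules of the two sides at ωB97M-V/def2-TZVP//B3LYP-D3(BJ)/def2-SVP in the gas phase for the chloro member. The formyl group brings a reaction energy of -32.9 kcal/mol in electronic energy between the separate, relaxed molecules of the two sides at ωB97M-V/def2-TZVP//B3LYP-D3(BJ)/def2-SVP in the gas phase for the formyl member. With fluorine in that place, the calculation has a reaction energy of -28.9 kcal/mol in electronic energy between the separate, relaxed molecules of the two sides at ωB97M-V/def2-TZVP//B3LYP-D3(BJ)/def2-SVP in the gas phase for the fluoro member. The trifluoromethyl group comes with a reaction energy of -32.0 kcal/mol in electronic energy between the separate, relaxed molecules of the two sides at ωB97M-V/def2-TZVP//B3LYP-D3(BJ)/def2-SVP in the gas phase for the trifluoromethyl member. The methyl group, finally, brings a reaction energy of -29.6 kcal/mol in electronic energy between the separate, relaxed molecules of the two sides at ωB97M-V/def2-TZVP//B3LYP-D3(BJ)/def2-SVP in the gas phase for the methyl member.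

Next comes the saddle point itself, and once more the terms need fixing: the bond orders are of Wiberg's kind, in the IAO basis and the charges are IAO charges, at B3LYP-D3(BJ)/def2-SVP. Does that point lie near either end of the path? The transition state is central in all five members.

That still leaves each new bond to be looked at on its own. C4 and C8 are unbonded in the reactants as drawn, and so are C6 and O3. Do the two distances come out alike within a member? The chloro diene has 2.02 Å for C4-C8 and 2.08 Å for C6-O3 at the transition state of the chloro member, and C4-C8 is further along than C6-O3 at the transition state of the chloro member. With the formyl group on C2, the optimised structure has 2.05 Å for C4-C8 and 2.07 Å for C6-O3 at the transition state of the formyl member. The fluoro diene carries 2.02 Å for C4-C8 and 2.08 Å for C6-O3 at the transition state of the fluoro member, and at the transition state of the fluoro member, C4-C8 is further along than C6-O3. The trifluoromethyl group comes with 2.06 Å for C4-C8 and 2.04 Å for C6-O3 at the transition state of the trifluoromethyl member. The methyl group comes with 2.02 Å for C4-C8 and 2.11 Å for C6-O3 at the transition state of the methyl member, and at the transition state of the methyl member, C6-O3 is less advanced than C4-C8.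

Distances tell where the atoms stand, and they leave open what charge those atoms carry. Which atoms deserve the question? Look at the diene atom joined directly to C2: the calculation finds -0.31 e on C4 at the transition state of the chloro member and -0.27 e on C4 at the transition state of the formyl member. For the other three dienes there stand -0.34 e on C4 at the transition state of the fluoro member, -0.29 e on C4 at the transition state of the trifluoromethyl member and -0.30 e on C4 at the transition state of the methyl member. Does the aldehyde side feel the change of group as well? Now take its oxygen, the atom that takes up a bond from C6: here stand -0.46 e on O3 at the transition state of the chloro member and -0.44 e on O3 at the transition state of the formyl member. The other three dienes bring -0.47 e on O3 at the transition state of the fluoro member, -0.44 e on O3 at the transition state of the trifluoromethyl member and -0.47 e on O3 at the transition state of the methyl member.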